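`FC(F)(F)[C:8]1=[C:4](F)[C:9](=[O:1])[C:2](=[O:6])[O:7]1`

What else changes along with the barrier when the group on C4 of this ring is swapped?

Let us begin with the drawing. Take the fluoro member, `[O:6]=[C:2]1[O:7][C:8](C(F)(F)F)=[C:4](F)[C:9]1=[O:1]`, whose ring has five atoms. O7 is the ring oxygen. It is bonded to C2, which carries the carbonyl oxygen O6, and to C8, which carries a trifluoromethyl group. C2 is bonded to C9, a second carbonyl carbon, and C9 is bonded to C4. C4 is double-bonded to C8 and bears the group that varies, so that group sits directly on a reacting atom, one bond from C8 and one bond from C9.

All nine members undergo the same step, written for this member as `FC(F)(F)[C:8]1=[C:4](F)[C:9](=[O:1])[C:2](=[O:6])[O:7]1>>[O+:6]#[C-:2].FC(F)(F)[C:8](=[O:7])[C:4](F)=[C:9]=[O:1]`. O7-C2 breaks and C2-C9 breaks, and C2 leaves with O6 as carbon monoxide, with C2-O6 rising to a triple bond. An open chain stays behind: O7-C8 rises to a double bond, C4-C8 drops to a single bond, and C9-C4 rises to a double bond.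

What differs is the group on C4. Fluoro and chloro put a halogen there. Ethyl and tert-butyl put a saturated carbon there, bearing one methyl group in the first and three in the second. Propanoyl, methoxycarbonyl and trifluoroacetyl put a carbonyl carbon there, as in `CCC(=O)C1=C(C(F)(F)F)OC(=O)C1=O`, `COC(=O)C1=C(C(F)(F)F)OC(=O)C1=O` and `O=C1OC(C(F)(F)F)=C(C(=O)C(F)(F)F)C1=O`. Trimethylsilyl puts silicon there, `C[Si](C)(C)C1=C(C(F)(F)F)OC(=O)C1=O`, and nitro puts nitrogen there, `O=C1OC(C(F)(F)F)=C([N+](=O)[O-])C1=O`.

How high is the climb for each of them? Energies are given in electronic energy at ωB97M-V/def2-TZVP//B3LYP-D3(BJ)/def2-SVP in the gas phase, unless something else is named, and a barrier is counted from the reactant at its lowest located minimum. Start with two members from different groups: the barrier in electronic energy above the reactant at its lowest located minimum at ωB97M-V/def2-TZVP//B3LYP-D3(BJ)/def2-SVP in the gas phase for the propanoyl member, 25.6 kcal/mol, is lower than that for the fluoro member, 28.1 kcal/mol. Now a carbonyl carbon on C4 meets silicon on C4: the barrier in electronic energy above the reactant at its lowest located minimum at ωB97M-V/def2-TZVP//B3LYP-D3(BJ)/def2-SVP in the gas phase for the methoxycarbonyl member, 23.6 kcal/mol, is lower than that for the trimethylsilyl member, 25.9 kcal/mol. Another carbonyl member stands beside a saturated carbon: the barrier in electronic energy above the reactant at its lowest located minimum at ωB97M-V/def2-TZVP//B3LYP-D3(BJ)/def2-SVP in the gas phase for the ethyl member, 28.5 kcal/mol, is higher than that for the trifluoroacetyl member, 22.7 kcal/mol. The second saturated carbon meets the second halogen: the barrier in electronic energy above the reactant at its lowest located minimum at ωB97M-V/def2-TZVP//B3LYP-D3(BJ)/def2-SVP in the gas phase for the tert-butyl member, 33.5 kcal/mol, is higher than that for the chloro member, 27.5 kcal/mol. With nitrogen on C4, the calculation arrives at a 22.1 kcal/mol barrier in electronic energy above the reactant at its lowest located minimum at ωB97M-V/def2-TZVP//B3LYP-D3(BJ)/def2-SVP in the gas phase for the nitro member. All nine span a range of 11.4 kcal/mol between the lowest and the highest value of the barrier in electronic energy above the reactant at its lowest located minimum at ωB97M-V/def2-TZVP//B3LYP-D3(BJ)/def2-SVP in the gas phase in the series.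

Which other quantity moves with this? Take the energy of the whole reaction first, group by group. The halogen members give a reaction energy for the fluoro member of 18.0 kcal/mol in electronic energy between the separate, relaxed molecules of the two sides at ωB97M-V/def2-TZVP//B3LYP-D3(BJ)/def2-SVP in the gas phase and a reaction energy for the chloro member of 13.7 kcal/mol in electronic energy between the separate, relaxed molecules of the two sides at ωB97M-V/def2-TZVP//B3LYP-D3(BJ)/def2-SVP in the gas phase. The saturated carbons give a reaction energy for the ethyl member of 11.7 kcal/mol in electronic energy between the separate, relaxed molecules of the two sides at ωB97M-V/def2-TZVP//B3LYP-D3(BJ)/def2-SVP in the gas phase and a reaction energy for the tert-butyl member of 7.4 kcal/mol in electronic energy between the separate, relaxed molecules of the two sides at ωB97M-V/def2-TZVP//B3LYP-D3(BJ)/def2-SVP in the gas phase. The carbonyl members give a reaction energy for the propanoyl member of 4.6 kcal/mol in electronic energy between the separate, relaxed molecules of the two sides at ωB97M-V/def2-TZVP//B3LYP-D3(BJ)/def2-SVP in the gas phase, a reaction energy for the methoxycarbonyl member of 6.1 kcal/mol in electronic energy between the separate, relaxed molecules of the two sides at ωB97M-V/def2-TZVP//B3LYP-D3(BJ)/def2-SVP in the gas phase and a reaction energy for the trifluoroacetyl member of 6.3 kcal/mol in electronic energy between the separate, relaxed molecules of the two sides at ωB97M-V/def2-TZVP//B3LYP-D3(BJ)/def2-SVP in the gas phase. Silicon and nitrogen give a reaction energy for the trimethylsilyl member of 3.1 kcal/mol in electronic energy between the separate, relaxed molecules of the two sides at ωB97M-V/def2-TZVP//B3LYP-D3(BJ)/def2-SVP in the gas phase and a reaction energy for the nitro member of 6.5 kcal/mol in electronic energy between the separate, relaxed molecules of the two sides at ωB97M-V/def2-TZVP//B3LYP-D3(BJ)/def2-SVP in the gas phase. Does the reaction energy go along with the barrier here?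

Among the nine members, in nineteen of the twenty-eight pairs that differ in both, the lower barrier in electronic energy above the reactant at its lowest located minimum at ωB97M-V/def2-TZVP//B3LYP-D3(BJ)/def2-SVP in the gas phase goes with the lower reaction energy between the separate, relaxed molecules of the two sides, in the other nine with the higher: the two do not go one way together; in two further pairs the barrier differs though the reaction energy does not.

The bond orders are of Wiberg's kind, in the IAO basis and the charges are IAO charges, at B3LYP-D3(BJ)/def2-SVP. How far along are O7-C2 and C2-C9 at the saddle point? The transition state is late in all nine members. Among the halogens, on average the two breaking bonds stand at 72% of their change in bond order at the transition state of the fluoro member, and on average the two breaking bonds stand at 70% of their change in bond order at the transition state of the chloro member. For the saturated carbons, on average the two breaking bonds stand at 68% of their change in bond order at the transition state of the ethyl member, and on average the two breaking bonds stand at 69% of their change in bond order at the transition state of the tert-butyl member. For the carbonyl members, on average the two breaking bonds stand at 68% of their change in bond order at the transition state of the propanoyl member, on average the two breaking bonds stand at 67% of their change in bond order at the transition state of the methoxycarbonyl member, and on average the two breaking bonds stand at 68% of their change in bond order at the transition state of the trifluoroacetyl member. With silicon on C4, on average the two breaking bonds stand at 64% of their change in bond order at the transition state of the trimethylsilyl member, and with nitrogen, on average the two breaking bonds stand at 68% of their change in bond order at the transition state of the nitro member.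

Which of the two bonds has come further? At the transition state of the trimethylsilyl member, C2-C9 is less advanced than O7-C2, and O7-C2 is further along than C2-C9 at the transition state of the fluoro member.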